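The bonds to be made and broken are read from the labels of the reaction as drawn, `CC(=O)O[C@@:9]1(C)[CH:3]=[CH:7][C:4]1=O>>CC(=O)O/[C:9](C)=[CH:3]/[CH:7]=[C:4]=O`. The step drawn here, read from left to right, is an electrocyclic ring opening of a cyclobutenone to a vinylketene.

C4-C9 breaks, and no new bond joins two atoms that are unbonded on the reactant side. In the drawing, C4-C7 rises to a double bond, C3-C9 rises to a double bond, and C7-C3 drops to a single bond. The reactant is a four-membered carbon ring with a ketone oxygen on C4. The product is an open chain running from C9 through C3 and C7 to C4, the ketene carbon that bears this oxygen. C9 carries two substituents, a methyl group and the oxygen of an acetate ester. In the reactant it is a stereocentre, drawn with a defined configuration and bonded to four different partners. In the product it is an alkene carbon with three partners, the methyl group, the acetate oxygen and C3, and the stereocentre is gone. C3 and C7 each bear a single hydrogen.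

Electronic energies in the gas phase are used throughout; reaction energies are differences between the reactant and the product, each at its lowest located minimum; the geometries come from B3LYP-D3(BJ)/def2-SVP and stay the same at both levels. This step's reaction energy is -5.8 kcal/mol at B3LYP-D3(BJ)/def2-SVP and -1.8 kcal/mol at ωB97M-V/def2-TZVP: the reaction energy shifts by +4.0 kcal/mol. In this class, with 919 steps counted, the median shift is +2.6 kcal/mol and eight of ten fall between +1.2 kcal/mol and +4.1 kcal/mol; among those counted, this step lies inside that span. As to a further step of the class, the estimate of the reaction energy at ωB97M-V/def2-TZVP is the value at B3LYP-D3(BJ)/def2-SVP plus 2.6 kcal/mol, give or take 1.5 kcal/mol, as far as that span reaches from the median; such a margin covers the move from one level to the other and says nothing of the error left at the second. For this step the rule yields -5.8 kcal/mol plus 2.6 kcal/mol, that is -3.2 kcal/mol, where ωB97M-V/def2-TZVP gives -1.8 kcal/mol; the two values lie 1.4 kcal/mol apart, inside the margin.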